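The task is to estimate the barrier for the rearrangement of the aryl isocyanide `[C-:8]#[N+:6][c:2]1cccc(OC)c1` to the nitrile `COc1cccc(C#N)c1` and to describe its transition state.

The forecaster thought of the aryl carbon C2 sliding across the triple bond between N6 and C8 as soon as it saw the two structures. In the reactant, C2 is bonded to N6, and N6 is joined by a triple bond to the terminal carbon C8. In the product, C2 is bonded to C8, and C8 is joined by a triple bond to N6. The bond C2-C8 forms and the bond C2-N6 breaks. The methoxy group stands meta to C2 on the ring, and it takes no part in the drawn change.

The forecaster reasoned that the triple bond would have to bend on the way to the saddle point. It expected the migrating ring to loosen its hold on N6 at a cost in energy. The forecaster judged that the meta methoxy group would reach C2 only through a weak inductive effect. It argued that the ring pi system could interact with the developing orbital on C8 in the bridged structure. A barrier a little below that of an alkyl case should result, the forecaster concluded.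

For the geometry, the forecaster pictured C2 bridging the two atoms of the triple bond. It expected the forming C2-C8 distance to exceed the breaking C2-N6 distance at the saddle point. It reasoned that the nitrogen side would stay partially bound, with nitrogen the smaller atom. The forecaster concluded that a bridged structure with both bonds comparably developed would be a central transition state.

Now the calculation, beginning with the geometry of the two bonds that change. For the bond to nitrogen, the computed structures have a C2-N6 distance of 1.38 Å at the reactant end of the path and a C2-N6 distance of 1.79 Å at the transition state. The forecast of 1.75 Å for C2-N6 was 0.04 Å too short, which counts as a hit.

The new bond to carbon comes next, and the calculation has a C2-C8 distance of 1.44 Å at the product end of the path and a C2-C8 distance of 1.64 Å at the transition state. The forecast of 1.85 Å for C2-C8 was 0.21 Å too long. Along the path the bonds change in one stage.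

The look of the saddle point needs a measure of how far each bond has come, and charges are IAO charges and bond orders are Wiberg bond orders in the IAO basis, at B3LYP-D3(BJ)/def2-SVP. The optimised structure has a bond order of 0.69 for C2-C8 at the transition state and a bond order of 0.44 for C2-N6. C2-C8 stands at 62% of its change in bond order, and C2-N6 stands at 60% of its change in bond order. On average the two forming and breaking bonds stand at 61% of their change in bond order, with a synchronicity of 0.98 at the transition state. The blind forecast that the transition state would be central does not hold: the transition state is late.

The charges of the three reacting atoms complete the description of the structure. Among them stand C2 with a charge of 0.10 e at the reactant end of the path and C2 with a charge of 0.11 e at the transition state. Beside these come N6 with a charge of -0.10 e at the reactant end of the path and N6 with a charge of -0.17 e at the transition state. The terminal atom of the group closes the set, with C8 with a charge of -0.08 e at the reactant end of the path and C8 with a charge of -0.07 e at the transition state.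

The energies remain to be answered. The level is ωB97M-V/def2-TZVP//B3LYP-D3(BJ)/def2-SVP in the gas phase and the energies are given in electronic energy, unless something else is named; a barrier is counted from the minimum at the reactant end of the path. The rearrangement as a whole comes with a -19.7 kcal/mol reaction energy in electronic energy between the minima at the two ends of the path at ωB97M-V/def2-TZVP//B3LYP-D3(BJ)/def2-SVP in the gas phase. The surroundings are the next item. Going from the gas phase to the SMD (solvation model based on density) continuum model of acetonitrile at B3LYP-D3(BJ)/def2-SVP, in electronic energy, moves the barrier, counted from the reactant at its lowest located minimum, by 0.6 kcal/mol, which counts as about the same. Going from the gas phase to the SMD (solvation model based on density) continuum model of toluene at B3LYP-D3(BJ)/def2-SVP, in electronic energy, moves the barrier, counted from the reactant at its lowest located minimum, by 0.3 kcal/mol, which counts as about the same.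

The height of the saddle point is the final item. Keeping the structures of the saddle point and of the minima on both sides as B3LYP-D3(BJ)/def2-SVP gave them, the barrier in electronic energy above the minimum at the reactant end of the path in the gas phase is 42.1 kcal/mol at B3LYP-D3(BJ)/def2-SVP, 38.9 kcal/mol at B3LYP-D3(BJ)/6-31G(d), 38.4 kcal/mol at M06-2X/6-31G(d), 38.3 kcal/mol at ωB97X-D/6-311+G(d,p) and 37.2 kcal/mol at ωB97M-V/def2-TZVP. The blind forecast of 37.0 kcal/mol for the barrier in electronic energy above the minimum at the reactant end of the path at ωB97M-V/def2-TZVP//B3LYP-D3(BJ)/def2-SVP in the gas phase was 0.2 kcal/mol too low, which counts as a hit.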